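Draw the step out first: `C/[C:9](=[CH:2]/[C:7](C(F)(F)F)=[O:8])[O:6][C:5](=O)c1ccco1>>C[C:9](/[CH:2]=[C:7](/C(F)(F)F)[O:8][C:5](=O)c1ccco1)=[O:6]`. On the left, C9 carries a methyl group and the ester oxygen O6. O6 is bonded to the ester carbon C5, and C5 carries the furan ring. C2 links C9 to C7, and C7 carries the trifluoromethyl group and the carbonyl oxygen O8. On the right, C5 sits on O8, and O6 is the ketone oxygen on C9. So O6-C5 breaks and O8-C5 forms. C9-O6 rises to a double bond and O8-C7 drops to a single bond. C7-C2 rises to a double bond and C2-C9 drops to a single bond.

The step drawn here, read from left to right, is a 1,5-shift of an acyl group between the two oxygens of an enol ester of a 1,3-dicarbonyl compound.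

The forecaster reasoned that the trifluoromethyl group makes O8 a poor nucleophile. It reasoned that the furan ring makes C5 less electrophilic than a simple aliphatic ester carbonyl. Both effects should push the barrier up. On the energy balance, the forecaster judged that a carbonyl next to a trifluoromethyl group is destabilised by it. Trading that carbonyl for the methyl ketone should therefore release energy. It expected the product to lie below the reactant.

How high is the climb? Barriers are counted from the reactant at its lowest located minimum; unless something else is named they are given in electronic energy, in the gas phase, at ωB97M-V/def2-TZVP//B3LYP-D3(BJ)/def2-SVP. The calculation finds an 18.3 kcal/mol barrier in electronic energy above the reactant at its lowest located minimum at ωB97M-V/def2-TZVP//B3LYP-D3(BJ)/def2-SVP in the gas phase. The blind forecast of 29.0 kcal/mol for the barrier in electronic energy above the reactant at its lowest located minimum at ωB97M-V/def2-TZVP//B3LYP-D3(BJ)/def2-SVP in the gas phase was 10.7 kcal/mol too high.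

Zero-point energy is the first thing to add, and the step then shows a 17.4 kcal/mol barrier in electronic energy with zero-point energy above the reactant at its lowest located minimum at ωB97M-V/def2-TZVP//B3LYP-D3(BJ)/def2-SVP in the gas phase. The enthalpy of activation is the enthalpy of the saddle point minus that of the reactant, which adds vibrational and thermal energy to the bare electronic energy. Here the step has a 17.1 kcal/mol barrier in enthalpy above the reactant at its lowest located minimum at ωB97M-V/def2-TZVP//B3LYP-D3(BJ)/def2-SVP in the gas phase. Going from electronic energy to enthalpy at B3LYP-D3(BJ)/def2-SVP in the gas phase lowers the barrier, counted from the reactant at its lowest located minimum, by 1.2 kcal/mol. Free energy comes out as an 18.4 kcal/mol barrier in free energy (harmonic, 1 atm) above the reactant at its lowest located minimum at ωB97M-V/def2-TZVP//B3LYP-D3(BJ)/def2-SVP in the gas phase and, on the molar standard state, as an 18.4 kcal/mol barrier in free energy (harmonic, 1 M) above the reactant at its lowest located minimum at ωB97M-V/def2-TZVP//B3LYP-D3(BJ)/def2-SVP in the gas phase. Treating the low modes after Grimme gives an 18.1 kcal/mol barrier in free energy (low modes after Grimme, 1 atm) above the reactant at its lowest located minimum at ωB97M-V/def2-TZVP//B3LYP-D3(BJ)/def2-SVP in the gas phase, and an 18.1 kcal/mol barrier in free energy (low modes after Grimme, 1 M) above the reactant at its lowest located minimum at ωB97M-V/def2-TZVP//B3LYP-D3(BJ)/def2-SVP in the gas phase on the molar standard state.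

Now keep the structures and change the method. Keeping the structures of the saddle point and of the minima on both sides as B3LYP-D3(BJ)/def2-SVP gave them, the barrier in electronic energy above the reactant at its lowest located minimum in the gas phase is 16.3 kcal/mol at B3LYP-D3(BJ)/def2-SVP, 16.2 kcal/mol at B3LYP-D3(BJ)/6-31G(d), 21.0 kcal/mol at M06-2X/def2-TZVP, 16.4 kcal/mol at PBE0-D3(BJ)/def2-SVP and 18.3 kcal/mol at ωB97M-V/def2-TZVP. Staying with the same functional, in electronic energy in the gas phase, the change from B3LYP-D3(BJ)/def2-SVP to B3LYP-D3(BJ)/6-31G(d)//B3LYP-D3(BJ)/def2-SVP moves the barrier, counted from the reactant at its lowest located minimum, by 0.1 kcal/mol, which counts as about the same. For the second functional on the same basis set, in electronic energy in the gas phase, the change from B3LYP-D3(BJ)/def2-SVP to PBE0-D3(BJ)/def2-SVP//B3LYP-D3(BJ)/def2-SVP moves the barrier, counted from the reactant at its lowest located minimum, by 0.1 kcal/mol, which counts as about the same. For the next functional, in electronic energy in the gas phase, the change from B3LYP-D3(BJ)/def2-SVP to M06-2X/def2-TZVP//B3LYP-D3(BJ)/def2-SVP raises the barrier, counted from the reactant at its lowest located minimum, by 4.7 kcal/mol.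

Where does the step lead? The path ends at a reaction energy in electronic energy between the minima at the two ends of the path at ωB97M-V/def2-TZVP//B3LYP-D3(BJ)/def2-SVP in the gas phase that comes to 0.3 kcal/mol. The geometry's own method has a reaction energy in electronic energy between the minima at the two ends of the path at B3LYP-D3(BJ)/def2-SVP in the gas phase that comes to 0.5 kcal/mol. The two molecules on their own show a reaction energy in electronic energy between the separate, relaxed molecules of the two sides at ωB97M-V/def2-TZVP//B3LYP-D3(BJ)/def2-SVP in the gas phase that comes to 0.2 kcal/mol. The blind forecast of -3.0 kcal/mol for the reaction energy in electronic energy between the separate, relaxed molecules of the two sides at ωB97M-V/def2-TZVP//B3LYP-D3(BJ)/def2-SVP in the gas phase was 3.2 kcal/mol too low.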